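`[H]/N=C(/C)N(C)[C:7](O)=[O:2].[H][H]`

Student: When a hydrogen molecule adds across a carbon-oxygen double bond, what barrier do I quote for it, and what margin do I keep?

Tutor: A ring of four atoms at the saddle point, C7, O2, Ha and Hb, is where the bonds change in `[H]/N=C(/C)N(C)[C:7](O)=[O:2].[H][H]>>[H]/N=C(/C)N(C)[CH:7](O)[OH:2]`. A carbon-hydrogen bond forms, a hydrogen-oxygen bond forms, a hydrogen-hydrogen bond breaks and a carbon-oxygen double bond becomes a single bond: this pattern the step shares with the other members of its class, steps that start from two molecules, all from a public data set, all recomputed at one level. The sorting looks at the changing bonds and at which of them share an atom, at nothing beyond in the molecules; the members hold up to 9 non-hydrogen atoms.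

One molecule is plain hydrogen, Ha and Hb bonded to each other and to nothing else. The other is built round a nitrogen with three neighbours: a methyl group, C7, and a carbon that bears a methyl group of its own and a double bond to an imine nitrogen with one hydrogen. C7 has three neighbours as well: that nitrogen, a hydroxyl oxygen with its hydrogen, and O2, which is doubly bonded to C7 and bonded to nothing else. No atom in either molecule carries a formal charge. On the carbon side of the ring, C7-Hb forms. On the oxygen side, O2-Ha forms. Ha-Hb breaks, and C7-O2 drops to a single bond. The product has a new hydrogen on C7, which now bears four single bonds, and O2 is a second hydroxyl oxygen on that carbon.

One level throughout, B3LYP-D3(BJ)/def2-SVP, gas phase, geometries and harmonic frequencies included; in this class two molecules meet at the saddle point; each barrier is taken from the separated molecules. A barrier with zero-point energy is the electronic barrier plus the change in the energy that vibrations retain at absolute zero. In electronic energy the barrier is 67.8 kcal/mol, with zero-point energy 68.7 kcal/mol: this step's correction comes to +0.9 kcal/mol. 44 steps counted for the class: a median correction of +1.8 kcal/mol, four in five between +1.1 kcal/mol and +3.0 kcal/mol; this step's correction lies under that range. An estimate for a further step of the class: its electronic barrier and 1.8 kcal/mol on top, give or take 1.2 kcal/mol; at least four counted steps in five bear that out. On this step the rule predicts 69.6 kcal/mol, the calculation finds 68.7 kcal/mol, 0.9 kcal/mol away, inside the margin; the margin is the greater distance from the median to an end of the range, so a step past the end nearer the median may still fall inside it.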